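What barrier does this step have in each of two kinds of calculation, and what do I allow for on a next step of its kind?

Start with the groups on the reacting atoms in the drawing: `C[O:3][CH:1](O)[C:7](=O)[N:6](C)O>>C[O:3][C:7](=O)[CH:1](O)[N:6](C)O`. The bonds that change in this step: a carbon-nitrogen bond forms, a carbon-oxygen bond forms, a carbon-nitrogen bond breaks and a carbon-oxygen bond breaks; the members of its class, steps that start from one molecule, drawn from two public data sets and recomputed here, share this pattern. Membership goes by the changing bonds and by which of them share an atom, not by what else the molecule bears; the largest member has 10 non-hydrogen atoms.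

The reactant is a single neutral molecule, and the product is an isomer of it. C1 is a hemiacetal carbon: it carries a hydrogen, a hydroxyl group and the methoxy oxygen O3, and it is bonded to C7. C7 is the carbonyl carbon of an amide, and its nitrogen N6 bears a methyl group and a hydroxyl group. On the oxygen side, C1-O3 breaks and C7-O3 forms; on the nitrogen side, N6-C7 breaks and C1-N6 forms. At the saddle point the reacting atoms C1, O3, C7 and N6 form a ring of four atoms. The product is new in two bonds: C7 now bears O3 beside its carbonyl oxygen, as the carbon of a methyl ester, and C1 bears N6 beside its hydroxyl group and hydrogen.

Electronic energies in the gas phase, barriers from the minimum at the reactant end of the path; both levels on geometries from B3LYP-D3(BJ)/def2-SVP. The barrier of this step: 66.2 kcal/mol at B3LYP-D3(BJ)/def2-SVP; 69.0 kcal/mol at ωB97M-V/def2-TZVP; the move, +2.8 kcal/mol. Among the 107 steps of its class computed alike the median move is +1.4 kcal/mol; between -1.9 kcal/mol and +6.9 kcal/mol lie eight of ten: this step lies inside that span. The class moves by +1.4 kcal/mol in the median, by less than its allowance; on a single step the median may help or not; the barrier at ωB97M-V/def2-TZVP of a next step computed alike is estimated by its barrier at B3LYP-D3(BJ)/def2-SVP with the class's median added, give or take 5.5 kcal/mol: in the class itself that held for eight of ten or more of the steps. Taken as it is, this step's barrier at B3LYP-D3(BJ)/def2-SVP misses the one at ωB97M-V/def2-TZVP by 2.8 kcal/mol; the class's median added gives a sum of 67.6 kcal/mol, 1.4 kcal/mol away: within the allowance. This step is itself among the 107 steps counted.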